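Look at what each reacting atom carries. In `COC(=O)[C:1]#[N+:6][S-:7]`, C1 bears a methyl ester group, attached through the carbonyl carbon of the ester, and a triple bond runs from C1 to N6. N6 has a formal positive charge and is bonded to S7, which has a formal negative charge and carries nothing else. This molecule therefore presents a short straight-drawn chain of C1, N6 and S7, with the ester group on the carbon end and a bare sulfur on the other.

The partner is small: `FC(F)(F)[C:4]#[CH:9]`. Its triple bond links C4 and C9. C4 bears a trifluoromethyl group, and C9 bears a single hydrogen.

The two molecules join at both ends of that chain. C1-C4 forms between the carbon with the ester group and the carbon with the trifluoromethyl group, and S7-C9 forms between the sulfur and the carbon with the hydrogen. Both C1-N6 and C4-C9 are triple bonds as drawn, and each goes down in order to become a bond of the new ring. No atom leaves.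

The product is `COC(=O)[c:1]1[n:6][s:7][cH:9][c:4]1C(F)(F)F`. It holds every atom of both starting molecules. Its ring has five members: three carbons, one nitrogen and one sulfur. Going round, the ring runs C1, N6, S7, C9, C4 and back to C1. The ester group stays on C1, and the trifluoromethyl group stays on C4, so the two groups end up on neighbouring ring carbons. The hydrogen stays on C9, which lies between S7 and C4. N6 and S7 carry no substituent in the product, and the formal charges of the starting molecule are gone.

59 reactions that we have computed ourselves make up a card of this reaction's class: each, as drawn, a 1,3-dipolar cycloaddition of a nitrile sulfide to an alkyne, each with a path that joins its two ends; all of them are computed here along the path that bonds the substituted carbon of the alkyne to the carbon end of the dipole, and vary in the group on the nitrile sulfide's carbon and in the group on the triple bond. Energies are electronic energies at ωB97M-V/def2-TZVP//B3LYP-D3(BJ)/def2-SVP in the gas phase; a barrier counts from the separated molecules. On the card the middle eight tenths of the barriers run from 5.0 kcal/mol to 13.3 kcal/mol, around a median of 6.8 kcal/mol. With each member left out in turn, the median of the others misses its barrier by 3.2 kcal/mol on the mean and comes within two kcal/mol for 37% of them. Made without this reaction, the estimate is 7.2 kcal/mol. The calculation gives a barrier of 6.1 kcal/mol. This barrier lies inside the span in which eight of ten of the card's barriers lie. The estimate missed by 1.1 kcal/mol, too high; that is smaller than the card's mean error of 3.2 kcal/mol. At the saddle point, C1-C4: between 2.31 Å and 2.45 Å in eight of ten of the card's reactions, 2.40 Å by the card's estimate, 2.37 Å in the calculation; S7-C9: between 2.55 Å and 2.75 Å in eight of ten of the card's reactions, 2.65 Å by the card's estimate, 2.71 Å in the calculation. As judged by how far its bonds have changed, the saddle point is early.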